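The bonds that have to change in `Fc1cccc(/[CH:8]=[CH:4]\[CH2:5][SiH3:9])c1>>Fc1cccc([C@@H:8]([CH:4]=[CH2:5])[SiH3:9])c1` are Si9-C5, which breaks, and Si9-C8, which forms. As drawn, from left to right, this step is a 1,3-silyl shift of an allylsilane. In the reactant `Fc1cccc(/[CH:8]=[CH:4]\[CH2:5][SiH3:9])c1`, C5 is a methylene carbon that carries the silyl group and is joined by a single bond to C4. C4 bears one hydrogen and is joined by a double bond to C8. That double bond is drawn Z: the silylmethyl arm on C4 and the aryl ring on C8 stand on the same side of it. C8 bears one hydrogen and a benzene ring, and that ring carries a fluorine meta to C8. Si9 has three hydrogens and one carbon as its neighbours.

Across the step, the silyl group leaves C5 and arrives on C8, the other end of the three-carbon chain. Si9-C5 breaks and Si9-C8 is the new bond. In the same step C4-C8 drops to a single bond and C5-C4 rises to a double bond. The chain keeps its three carbons, and C4 stays in the middle of it. In the product `[CH2:5]=[CH:4][C@@H:8]([SiH3:9])c1cccc(F)c1`, C5 is a terminal methylene carbon with two hydrogens, and with C4, which still bears its one hydrogen, it makes up a vinyl group. C8 is now a saturated carbon with four different groups on it: a hydrogen, the fluorophenyl ring, the vinyl group and the silyl group. It is a stereocentre, drawn in one configuration.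

Of the reacting atoms, C5 and C4 bear hydrogens and nothing else beyond the chain and the silyl group, whereas C8 bears the fluorophenyl ring. The hydrogens on Si9 stay on it, and each hydrogen on the chain stays on its carbon. The ring and its fluorine are untouched, and the product is an isomer of the reactant.

Counted from the minimum at the reactant end of the path, the energies are electronic, at B3LYP-D3(BJ)/def2-SVP in the gas phase; how far a bond has come is measured by the share made of its change in Wiberg bond order from end to end of the path. This step's barrier is 47.0 kcal/mol and its reaction energy +4.0 kcal/mol. At the saddle point Si9-C8 measures 2.40 Å (bond order 0.21) and Si9-C5 measures 2.42 Å (bond order 0.21). On the mean the two forming and breaking bonds have come 49% of their way at the saddle point; the 45 steps of its class computed alike show a median of 52%, eight of ten between 50% and 54%: this step lies at the lower edge of that span, within a point of its end. Cut in two at their median reaction energy, +4.2 kcal/mol, these steps part so: the less uphill half has its saddle points at a median of 51%, the other half at 53%: in this class the bonds have come less far at the saddle points of the less uphill steps; this step is of the less uphill half. Taken class by class, 116 classes computed alike: the classes' saddle points lie at a median of 27% in the third with the most downhill median reaction energies (-107.7 kcal/mol to -31.9 kcal/mol), 40% in the middle third, 51% in the third at the uphill end (-6.0 kcal/mol to +37.8 kcal/mol); this step's class, at +4.2 kcal/mol, belongs to the last third; for related steps textbooks know this direction, the more downhill the earlier the saddle point, as the Hammond postulate. In 0 of every 100 steps of this step's class the bond that stands in Si9-C8's place is further along at the saddle point than the one in Si9-C5's, in 100 the other way round; in 0 the two are level or no call can be made; in this step Si9-C5 is the further along. Eight of ten or more of the steps of this step's class keep within 2 points of its median; allow for as much on a next step of the class; less far the less uphill that next step is.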